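`[F:1][C:7][F:4].CC(C)(c1ccc(Br)cc1)[C:9]#[CH:8]`

The bonds to be made and altered are C7-C8, C7-C9 and C8-C9, in `[F:1][C:7][F:4].CC(C)(c1ccc(Br)cc1)[C:9]#[CH:8]>>CC(C)(c1ccc(Br)cc1)[C:9]1=[CH:8][C@:7]1([F:1])[F:4]`. The step drawn here, read from left to right, is an addition of a singlet carbene to an alkyne (a cyclopropene forms). The left-hand partner is difluorocarbene, a lone carbon, C7, that carries two fluorine atoms, F1 and F4, and no other substituent. Both carbon-fluorine bonds are drawn as single bonds on each side of the arrow. The right-hand partner is a terminal alkyne, and its triple bond joins C8 and C9. C8 is the terminal carbon and bears one hydrogen. C9 bears a quaternary carbon, which carries two methyl groups and a phenyl ring with a bromine atom at the para position. The drawn structures show every bond of this quaternary carbon, its methyl groups and its aryl ring unchanged. Every atom of the two partners appears in the product, and no bond is broken outright. The change is confined to C7 and the two alkyne carbons, with C7 joining both ends of the alkyne. In the product, C7-C8 and C7-C9 are new single bonds, and they close a three-membered ring of C7, C8 and C9. C8-C9 stands in that ring as a double bond, where the alkyne had a triple bond. C7 now bears F1 and F4 beside its two ring bonds, C8 bears its hydrogen, and C9 bears the quaternary carbon. On geometries from B3LYP-D3(BJ)/def2-SVP throughout: electronic energies in the gas phase, with barriers from the separated molecules. This step's barrier reads 4.2 kcal/mol at B3LYP-D3(BJ)/def2-SVP and 11.2 kcal/mol at ωB97M-V/def2-TZVP, a move by +7.0 kcal/mol. In its class, 46 steps computed alike, the same change comes to +6.7 kcal/mol in the median and to between +5.7 kcal/mol and +7.3 kcal/mol in eight of ten: this step lies inside that span. A next step of this class computed alike: its barrier at B3LYP-D3(BJ)/def2-SVP plus the class's median, give or take 1.0 kcal/mol, is what to expect at ωB97M-V/def2-TZVP: it held in eight of ten or more of these steps. For this step too the sum came within the allowance: 10.9 kcal/mol, 0.3 kcal/mol from its barrier at ωB97M-V/def2-TZVP; without the median added the miss is 7.0 kcal/mol; this step is one of the 46 steps counted.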